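Start with the groups at the reacting atoms in this drawing: `C[CH:9]=[N+:2]=[N-:5].N#CC[C:4]#[CH:7]>>C[C@@H:9]1[N:2]=[N:5][CH:7]=[C:4]1CC#N`. The step drawn here, read from left to right, is a 1,3-dipolar cycloaddition of a diazo compound to an alkyne. On the left, `C[CH:9]=[N+:2]=[N-:5]` is the diazo compound: C9 carries a methyl group and one hydrogen, and the formal charges stand on N2, positive, and N5, negative. Its partner `N#CC[C:4]#[CH:7]` is the alkyne, with one hydrogen on C7 and, on C4, a methylene group bearing the cyano group. And on the right? `C[C@@H:9]1[N:2]=[N:5][CH:7]=[C:4]1CC#N` is a neutral ring of five atoms, and C9 is a stereocentre, bonded to hydrogen, the methyl group, N2 and C4. Which bonds are new? C9-C4 joins the diazo carbon to the alkyne carbon with the substituent, and N5-C7 joins the end nitrogen to the alkyne carbon with the hydrogen. Which are gone? No bond breaks outright: C9-N2 drops to a single bond, and C4-C7 drops to a double bond.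

The comparison is of electronic energies in the gas phase; both levels are run on one set of geometries, from B3LYP-D3(BJ)/def2-SVP; each reaction energy is taken between the separate, relaxed molecules of the two sides. From B3LYP-D3(BJ)/def2-SVP to ωB97M-V/def2-TZVP this step's reaction energy goes from -57.7 kcal/mol to -60.3 kcal/mol, a shift of -2.6 kcal/mol. In this class, with 479 steps counted, shifts run from -4.2 kcal/mol to -0.6 kcal/mol in eight cases of ten, with a median of -2.4 kcal/mol; this step, one of those counted, lies inside that span. With a further step of this class in hand, take 2.4 kcal/mol off its reaction energy at B3LYP-D3(BJ)/def2-SVP to estimate the one at ωB97M-V/def2-TZVP, give or take 1.8 kcal/mol, that span's farthest reach from its median; such a margin covers the move from one level to the other and says nothing of the error left at the second. Applied to this step, the rule turns -57.7 kcal/mol into -60.1 kcal/mol (less 2.4 kcal/mol), where ωB97M-V/def2-TZVP gives -60.3 kcal/mol, 0.2 kcal/mol away, inside the margin.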